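I start with the structures as drawn. In `C=C[C:3]#[N+:9][O-:5]` a vinyl group sits on C3, and C3 is triply bonded to N9, which carries the positive formal charge. O5 carries the negative one. In `CN(C)/[CH:2]=[CH:1]/C#N` the dimethylamino group sits on C2 and the cyano group on C1. The product is `C=C[C:3]1=[N:9][O:5][C@@H:1](C#N)[C@@H:2]1N(C)C`. Two bonds form: C3-C2 forms and O5-C1 forms. C3-N9 drops to a double bond. C2-C1 drops to a single bond. The reacting atoms form a ring of five atoms at the saddle point. That much I can read off.

Now the open questions. How high is the barrier? And which number do I mean when I say that word?

I fix a convention before any energy: the level is ωB97M-V/def2-TZVP//B3LYP-D3(BJ)/def2-SVP in the gas phase and the energies are given in electronic energy, unless something else is named; a barrier is counted from the separated molecules. In that convention the calculation finds a barrier of 23.0 kcal/mol in electronic energy above the separated molecules at ωB97M-V/def2-TZVP//B3LYP-D3(BJ)/def2-SVP in the gas phase.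

I step through the kinds of energy. With the vibrational ground level included, I get a barrier of 23.5 kcal/mol in electronic energy with zero-point energy above the separated molecules at ωB97M-V/def2-TZVP//B3LYP-D3(BJ)/def2-SVP in the gas phase. Next comes a barrier of 22.9 kcal/mol in enthalpy above the separated molecules at ωB97M-V/def2-TZVP//B3LYP-D3(BJ)/def2-SVP in the gas phase.

The free energy of activation is the difference in free energy between the saddle point and the chosen starting point, thermal and entropic terms included.

For this step the computed value is a barrier of 36.3 kcal/mol in free energy (harmonic, 1 atm) above the separated molecules at ωB97M-V/def2-TZVP//B3LYP-D3(BJ)/def2-SVP in the gas phase. As a shift, going from electronic energy to free energy (harmonic, 1 atm) at B3LYP-D3(BJ)/def2-SVP in the gas phase raises the barrier, counted from the separated molecules, by 13.3 kcal/mol. What does the treatment of the low modes do? It leaves me with a barrier of 37.1 kcal/mol in free energy (low modes after Grimme, 1 atm) above the separated molecules at ωB97M-V/def2-TZVP//B3LYP-D3(BJ)/def2-SVP in the gas phase. What does the standard state do? The harmonic value becomes a barrier of 34.4 kcal/mol in free energy (harmonic, 1 M) above the separated molecules at ωB97M-V/def2-TZVP//B3LYP-D3(BJ)/def2-SVP in the gas phase. With both changes I have a barrier of 35.2 kcal/mol in free energy (low modes after Grimme, 1 M) above the separated molecules at ωB97M-V/def2-TZVP//B3LYP-D3(BJ)/def2-SVP in the gas phase.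

Same saddle point, other levels. Side by side, keeping the structures of the saddle point and of the minima on both sides as B3LYP-D3(BJ)/def2-SVP gave them, the barrier in electronic energy above the separated molecules in the gas phase is 18.6 kcal/mol at B3LYP-D3(BJ)/def2-SVP, 21.9 kcal/mol at M06-2X/6-31G(d), 25.7 kcal/mol at ωB97X-D/def2-TZVP and 23.0 kcal/mol at ωB97M-V/def2-TZVP. Against the level of the geometry, in electronic energy in the gas phase, the change from B3LYP-D3(BJ)/def2-SVP to M06-2X/6-31G(d)//B3LYP-D3(BJ)/def2-SVP raises the barrier, counted from the separated molecules, by 3.3 kcal/mol. Likewise, in electronic energy in the gas phase, the change from B3LYP-D3(BJ)/def2-SVP to ωB97X-D/def2-TZVP//B3LYP-D3(BJ)/def2-SVP raises the barrier, counted from the separated molecules, by 7.0 kcal/mol.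

The medium is what remains. For toluene, going from the gas phase to a conductor-like polarizable continuum model of toluene at B3LYP-D3(BJ)/def2-SVP, in electronic energy, raises the barrier, counted from the separated molecules, by 1.9 kcal/mol. With the other model, going from the gas phase to the SMD (solvation model based on density) continuum model of toluene at B3LYP-D3(BJ)/def2-SVP, in electronic energy, raises the barrier, counted from the separated molecules, by 3.2 kcal/mol. For acetonitrile, going from the gas phase to a conductor-like polarizable continuum model of acetonitrile at B3LYP-D3(BJ)/def2-SVP, in electronic energy, raises the barrier, counted from the separated molecules, by 3.6 kcal/mol. And finally, going from the gas phase to the SMD (solvation model based on density) continuum model of acetonitrile at B3LYP-D3(BJ)/def2-SVP, in electronic energy, raises the barrier, counted from the separated molecules, by 3.9 kcal/mol.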